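Take the ring first: in `CC(C)(C)[N+:7](=[CH2:3])[O-:6].CC(=O)O[CH:1]=[CH2:5]>>CC(=O)O[C@H:1]1[O:6][N:7](C(C)(C)C)[CH2:3][CH2:5]1`, the reacting atoms at the saddle point are C1, O6, N7, C3 and C5, a ring of five atoms, and its shape is endo. As drawn, from left to right, this step is a 1,3-dipolar cycloaddition of a nitrone to an alkene. What must change? C3-C5 and O6-C1 are the new bonds. C3-N7 drops to a single bond, and C5-C1 drops to a single bond. The tert-butyl group stays on N7, and the acetoxy group stays on C1.

Where do the numbers for this step come from? The saddle point and the minima on both sides were optimised at B3LYP-D3(BJ)/def2-SVP, and each other level named below is a single point on those geometries. Two questions stay open. How high is the barrier at each level, and what is the reaction energy there? A sceptic asks for every number by its level.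

Here the level is B3LYP-D3(BJ)/def2-SVP in the gas phase, energies are told in electronic energy and a barrier is measured from the separated molecules, save where something else is named. The reference comes first: the step shows a barrier of 7.0 kcal/mol at B3LYP-D3(BJ)/def2-SVP in the gas phase, in electronic energy, above the separated molecules. For the whole conversion the calculation returns a reaction energy of -35.9 kcal/mol at B3LYP-D3(BJ)/def2-SVP in the gas phase, in electronic energy, between the separate, relaxed molecules of the two sides.

What does M06-2X/6-31G(d) make of the same saddle point? The step carries a barrier of 9.4 kcal/mol at M06-2X/6-31G(d)//B3LYP-D3(BJ)/def2-SVP in the gas phase, in electronic energy, above the separated molecules. The two sides of the reaction stand apart by a reaction energy of -45.9 kcal/mol at M06-2X/6-31G(d)//B3LYP-D3(BJ)/def2-SVP in the gas phase, in electronic energy, between the separate, relaxed molecules of the two sides. Set against B3LYP-D3(BJ)/def2-SVP, M06-2X/6-31G(d)//B3LYP-D3(BJ)/def2-SVP raises the barrier, counted from the separated molecules, by 2.4 kcal/mol; both barriers are in electronic energy in the gas phase.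

The same name comes with another basis set, so M06-2X/def2-TZVP has to be asked as well. Here the step shows a barrier of 14.6 kcal/mol at M06-2X/def2-TZVP//B3LYP-D3(BJ)/def2-SVP in the gas phase, in electronic energy, above the separated molecules. The conversion comes with a reaction energy of -38.2 kcal/mol at M06-2X/def2-TZVP//B3LYP-D3(BJ)/def2-SVP in the gas phase, in electronic energy, between the separate, relaxed molecules of the two sides. Set against B3LYP-D3(BJ)/def2-SVP, M06-2X/def2-TZVP//B3LYP-D3(BJ)/def2-SVP raises the barrier, counted from the separated molecules, by 7.6 kcal/mol; both barriers are in electronic energy in the gas phase.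

And PBE0-D3(BJ)/def2-SVP? The calculation returns a barrier of 6.2 kcal/mol at PBE0-D3(BJ)/def2-SVP//B3LYP-D3(BJ)/def2-SVP in the gas phase, in electronic energy, above the separated molecules. For the whole conversion it has a reaction energy of -43.0 kcal/mol at PBE0-D3(BJ)/def2-SVP//B3LYP-D3(BJ)/def2-SVP in the gas phase, in electronic energy, between the separate, relaxed molecules of the two sides. Set against B3LYP-D3(BJ)/def2-SVP, PBE0-D3(BJ)/def2-SVP//B3LYP-D3(BJ)/def2-SVP moves the barrier, counted from the separated molecules, by 0.8 kcal/mol: the two values count as about the same; both barriers are in electronic energy in the gas phase.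

One name remains, again with two basis sets. What does ωB97X-D/def2-SVP give? The step carries a barrier of 9.3 kcal/mol at ωB97X-D/def2-SVP//B3LYP-D3(BJ)/def2-SVP in the gas phase, in electronic energy, above the separated molecules. Its two sides stand apart by a reaction energy of -42.7 kcal/mol at ωB97X-D/def2-SVP//B3LYP-D3(BJ)/def2-SVP in the gas phase, in electronic energy, between the separate, relaxed molecules of the two sides. Set against B3LYP-D3(BJ)/def2-SVP, ωB97X-D/def2-SVP//B3LYP-D3(BJ)/def2-SVP raises the barrier, counted from the separated molecules, by 2.3 kcal/mol; both barriers are in electronic energy in the gas phase.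

And the other basis set? Here the step shows a barrier of 12.8 kcal/mol at ωB97X-D/6-311+G(d,p)//B3LYP-D3(BJ)/def2-SVP in the gas phase, in electronic energy, above the separated molecules. The conversion comes with a reaction energy of -38.0 kcal/mol at ωB97X-D/6-311+G(d,p)//B3LYP-D3(BJ)/def2-SVP in the gas phase, in electronic energy, between the separate, relaxed molecules of the two sides. Set against B3LYP-D3(BJ)/def2-SVP, ωB97X-D/6-311+G(d,p)//B3LYP-D3(BJ)/def2-SVP raises the barrier, counted from the separated molecules, by 5.8 kcal/mol; both barriers are in electronic energy in the gas phase.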